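The groups on and next to the reacting atoms can be read straight off the drawing: `COC(=O)[C:3]1=[C:6](c2cc(F)cc(F)c2)[N:10](C)[C:5](=[O:1])[C:4]1=[O:9]>>COC(=O)[C:3](/[C:6](c1cc(F)cc(F)c1)=[N:10]/C)=[C:4]=[O:9].[C-:5]#[O+:1]`. The step drawn here, read from left to right, is a loss of carbon monoxide from a pyrrole-2,3-dione to an imidoylketene.

The reactant is a five-membered ring of C3, C6, N10, C5 and C4. N10 is the ring nitrogen and carries a methyl group. Next to it stands C5, a carbonyl carbon bearing O1, so N10 and C5 make up an amide. The neighbouring ring carbon C4 is a ketone carbon bearing O9, which puts two carbonyl groups side by side on C5 and C4. C3 holds the methyl ester group. C6 holds a phenyl ring with a fluorine on each of its two meta positions. A double bond joins C3 to C6.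

Two bonds break: N10-C5 and C5-C4. These are the two ring bonds at C5, so C5 leaves the ring with O1 still attached, as carbon monoxide, `[C-:5]#[O+:1]`. There C5-O1 is drawn as a triple bond, with a negative formal charge on C5 and a positive one on O1. The five-membered ring is gone, and what remains of it is the open chain `C/[N:10]=[C:6](/[C:3](=[C:4]=[O:9])C(=O)OC)c1cc(F)cc(F)c1`. In this chain N10-C6 rises to a double bond, C3-C6 drops to a single bond, and C4-C3 rises to a double bond. N10 now bears just its methyl group and C6, as the nitrogen of an imine. C3 bears the ester group, C6 and C4, and C4 bears only C3 and O9, at the end of a ketene unit.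

On geometries from B3LYP-D3(BJ)/def2-SVP throughout: electronic energies in the gas phase, with barriers from the reactant at its lowest located minimum. 41.7 kcal/mol at M06-2X/def2-TZVP, 41.7 kcal/mol at ωB97M-V/def2-TZVP: this step's barrier moves by 0.0 kcal/mol between the two. For that change the class's median is +0.1 kcal/mol over 176 steps computed alike; eight of ten lie between -0.3 kcal/mol and +0.5 kcal/mol; this step lies inside that span. Between M06-2X/def2-TZVP and ωB97M-V/def2-TZVP the class's median move is small, +0.1 kcal/mol: on a next step of this class computed alike it is the allowance that counts: 0.4 kcal/mol around the barrier at M06-2X/def2-TZVP with the median added, as in eight of ten or more of these steps. For this step the sum is 41.8 kcal/mol and the barrier at ωB97M-V/def2-TZVP 41.7 kcal/mol: 0.1 kcal/mol apart, within the allowance; with nothing added the two barriers lie 0.0 kcal/mol apart; this step is itself among the 176 steps counted.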